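The first thing a forecaster would see in `COC(=O)c1cc[c:5]([C:6](=[O:4])[N-:7][Br:8])cc1>>COC(=O)c1cc[c:5]([N:7]=[C:6]=[O:4])cc1.[Br-:8]` is a bromine on an anionic nitrogen next to a carbonyl group. As drawn, from left to right, this step is a Hofmann rearrangement of an N-haloamide anion to an isocyanate and a halide ion. The ring carbon C5 stands on the carbonyl carbon C6, N7 carries Br8, and the ring holds an ester group para to C6. As drawn, C5-N7 forms, while C5-C6 and N7-Br8 break.

The forecaster pictured one concerted shift in which C5 would bridge C6 and N7 while bromide departed. The forecaster reasoned that the ester group would make the ring a poorer nucleophile toward nitrogen. Loss of bromide and formation of the isocyanate should still keep the barrier in check. The forecaster assumed that C5 would sit roughly symmetrically between C6 and N7. C5-C6 should be stretched yet substantially intact, and C5-N7 should be partly formed and somewhat longer. The forecaster concluded that the saddle point should be early, since the breaking bond would be only modestly stretched and the large energy release should favour an earlier saddle.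

The calculation locates a saddle point with a single imaginary frequency of 484i cm-1. Start with the new bond to nitrogen. The isocyanate has a C5-N7 distance of 1.39 Å at the product end of the path, and the saddle point has a C5-N7 distance of 1.92 Å at the transition state. The forecast of 1.92 Å for C5-N7 was exactly right, which counts as a hit. The bond from the ring to the carbonyl carbon comes next, with a C5-C6 distance of 1.53 Å at the reactant end of the path and a C5-C6 distance of 1.62 Å at the transition state. For this bond, the forecast of 1.80 Å for C5-C6 was 0.18 Å too long. The leaving bromine shows an N7-Br8 distance of 1.93 Å at the reactant end of the path and an N7-Br8 distance of 2.55 Å at the transition state.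

Lengths describe only the geometry, and the electrons need their own measures. By bond order is meant the Wiberg bond order in the IAO basis, by charge the IAO charge, at B3LYP-D3(BJ)/ma-def2-SVP (with p functions on hydrogen). The two atoms of the breaking bond to bromine are the place to begin. The optimised structures have Br8 with a charge of -0.06 e at the reactant end of the path and Br8 with a charge of -0.70 e at the transition state. Nitrogen appears as N7 with a charge of -0.58 e at the reactant end of the path and N7 with a charge of -0.35 e at the transition state. The saddle point carries a bond order of 0.36 for C5-N7, a bond order of 0.65 for C5-C6 and a bond order of 0.32 for N7-Br8. Within the growing isocyanate unit it has a bond order of 1.66 for C6-N7 and a bond order of 1.59 for C6-O4.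

How far has each bond come? C5-N7 has covered 33% of the way to its product bond order, and C5-C6 has covered 32% of the way to its product bond order. N7-Br8 has covered 66% of the way to its product bond order. On average the three forming and breaking bonds stand at 44% of their change in bond order, and the saddle point has a synchronicity of 0.74 at the transition state. The blind forecast that the transition state would be early does not hold: the saddle point is central. Along the path the bonds change in one stage, and along the path C5-N7 lags behind N7-Br8. The imaginary mode gives a further view of the motion. C5-N7 makes up 50% of the stretching of the three forming and breaking bonds in the imaginary mode, and N7-Br8 makes up 41% of the stretching of the three forming and breaking bonds in the imaginary mode.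

The energy of the step remains. What follows is electronic energy at ωB97M-V/def2-TZVP on geometries from B3LYP-D3(BJ)/ma-def2-SVP (with p functions on hydrogen) in a conductor-like polarizable continuum model of water wherever nothing else is named, with each barrier counted from the minimum at the reactant end of the path; the geometries were optimised in that medium too. The two ends of the path lie apart by a reaction energy of -40.4 kcal/mol in electronic energy between the minima at the two ends of the path at ωB97M-V/def2-TZVP//B3LYP-D3(BJ)/ma-def2-SVP (with p functions on hydrogen) in a conductor-like polarizable continuum model of water. The continuum medium enters the climb as well. Going from the gas phase to a conductor-like polarizable continuum model of water at B3LYP-D3(BJ)/ma-def2-SVP (with p functions on hydrogen), both on the geometries optimised in a conductor-like polarizable continuum model of water, in electronic energy, lowers the barrier, counted from the reactant at its lowest located minimum, by 5.9 kcal/mol. The height of the saddle point can now be read across the functionals. On the geometries optimised at B3LYP-D3(BJ)/ma-def2-SVP (with p functions on hydrogen), the saddle point's and those of the minima on both sides, the barrier in electronic energy above the minimum at the reactant end of the path in a conductor-like polarizable continuum model of water comes to 16.4 kcal/mol at B3LYP-D3(BJ)/ma-def2-SVP (with p functions on hydrogen), 20.3 kcal/mol at M06-2X/def2-TZVP, 18.1 kcal/mol at PBE0-D3(BJ)/def2-TZVP, 19.5 kcal/mol at ωB97X-D/def2-TZVP and 20.6 kcal/mol at ωB97M-V/def2-TZVP. The blind forecast of 21.0 kcal/mol for the barrier in electronic energy above the minimum at the reactant end of the path at ωB97M-V/def2-TZVP//B3LYP-D3(BJ)/ma-def2-SVP (with p functions on hydrogen) in a conductor-like polarizable continuum model of water was 0.4 kcal/mol too high, which counts as a hit.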